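Bonds to make in `[Cl:2][C:6][Cl:7].CN(C)C(=O)[C:1]#[C:5]c1ccccc1>>CN(C)C(=O)[C:1]1=[C:5](c2ccccc2)[C@@:6]1([Cl:2])[Cl:7]`: C6-C1 and C6-C5. Bonds to break, as drawn: none. Both new bonds start from one carbon, C6, and end on the two carbons of the alkyne.

As drawn, from left to right, this step is an addition of a singlet carbene to an alkyne (a cyclopropene forms).

The left side has two separate molecules. The first is dichlorocarbene, `[Cl:2][C:6][Cl:7]`: a single carbon, C6, drawn with exactly two bonds, one to Cl2 and one to Cl7, and with no hydrogen. The second is `CN(C)C(=O)[C:1]#[C:5]c1ccccc1`. Its C1 and C5 are joined by a triple bond. C1 carries the carbonyl carbon of a dimethylamide group, whose nitrogen bears two methyl groups. C5 carries a phenyl group. No atom on either side has a formal charge.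

The right side has one molecule, `CN(C)C(=O)[C:1]1=[C:5](c2ccccc2)[C:6]1([Cl:2])[Cl:7]`, and its ring has three atoms, all of them carbon. C1-C5 is drawn as a double bond in this product. C6 is now drawn with four bonds, two of them the new ring bonds and two to chlorine, and it is the one saturated ring carbon. C1 and C5 have two neighbours each on the left and three each on the right, and C6 is the new neighbour they share.

By reaction energy is meant the difference between the separate, relaxed molecules of the two sides; all energies are electronic energies in the gas phase; both levels are run on one set of geometries, from B3LYP-D3(BJ)/def2-SVP.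

This step's reaction energy reads -78.1 kcal/mol at B3LYP-D3(BJ)/def2-SVP and -68.5 kcal/mol at B3LYP-D3(BJ)/def2-TZVP; that is a shift of +9.6 kcal/mol.

Among the 239 steps counted for this class, the same change of level shifts the reaction energy by +8.1 kcal/mol in the median, by +6.8 kcal/mol to +9.2 kcal/mol in eight of ten; among those counted, this step lies over that span.

Given a further step of the class, the reaction energy at B3LYP-D3(BJ)/def2-TZVP is estimated as the one at B3LYP-D3(BJ)/def2-SVP plus 8.1 kcal/mol, allowing 1.3 kcal/mol, as far as that span reaches from the median; the margin is on the shift between the two levels alone, not on how accurate either level is.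

For this step the rule yields -78.1 kcal/mol plus 8.1 kcal/mol, that is -70.0 kcal/mol; the calculation at B3LYP-D3(BJ)/def2-TZVP has -68.5 kcal/mol, 1.5 kcal/mol away, outside the margin.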